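The forecaster could see the structures, the bonds that change, the level, the medium and what was asked. It could see no number of the calculation. The drawn reaction is `CC/[C:2](=[N:6]\c1cccnc1)[N:4](C)[C:8](C)=O>>CC/[C:2]([N:6](c1cccnc1)[C:8](C)=O)=[N:4]\C`. The step drawn here, read from left to right, is a 1,3-shift of an acyl group between the two nitrogens of an amidine.

On the left, the acetyl carbon C8 is bonded to N4, which also carries a methyl group. C2 carries an ethyl group and is joined by a double bond to N6, which carries the pyridine ring. On the right, the acetyl group stands on N6 and the double bond runs from C2 to N4. C8-N6 forms and C8-N4 breaks. N4-C2 rises to a double bond, and C2-N6 drops to a single bond. How high is the barrier to this move, and what does the transition state look like?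

The forecaster pictured C8 bridging N4 and N6 in the transition state. It expected the carbonyl carbon to become briefly tetrahedral-like. The oxygen should then bear extra negative charge, and the amidine should carry compensating positive charge spread over N4, C2 and N6. The forecaster reasoned that this cyclic arrangement would be costly. It reasoned that the acetyl group would have to largely give up its conjugation with N4 before conjugation with N6 could be established. It also reasoned that no solvent would be present to stabilize a partly charge-separated arrangement. The forecaster thought the amidine an excellent internal nucleophile. The migration would also be entropically free, and the barrier should therefore stay beneath that of an intermolecular acyl transfer.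

For the shape of the transition state, the forecaster judged the step to be close to neutral in energy. It reasoned that the pyridine ring would lose conjugation with the imine nitrogen and gain conjugation with the new amide nitrogen. The methyl group would swap roles in the opposite direction. With little driving force either way, the transition state should be nearly symmetric. The forecaster expected C8-N6 and C8-N4 both to be strongly stretched. It expected C8-N6 to be marginally shorter than C8-N4 because N6 would be the slightly poorer nucleophile and its bond would need to be more developed to compensate. The forecaster concluded that the transition state should be central.

Unless something else is named, an energy here is an electronic energy at ωB97M-V/def2-TZVP on geometries from B3LYP-D3(BJ)/def2-SVP in the gas phase and a barrier is counted from the minimum at the reactant end of the path. The calculation gives a 30.9 kcal/mol barrier above the minimum at the reactant end of the path, in electronic energy at ωB97M-V/def2-TZVP//B3LYP-D3(BJ)/def2-SVP in the gas phase. The blind forecast of 29.0 kcal/mol for the barrier in electronic energy above the minimum at the reactant end of the path at ωB97M-V/def2-TZVP//B3LYP-D3(BJ)/def2-SVP in the gas phase lies 1.9 kcal/mol under the calculated value and counts as a hit. Across the step the path has a reaction energy of 4.9 kcal/mol between the minima at the two ends of the path, in electronic energy at ωB97M-V/def2-TZVP//B3LYP-D3(BJ)/def2-SVP in the gas phase. At this level and between these minima, the step is more uphill than the forecaster's guess of close to neutral.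

In the optimised path the forming bond appears as C8-N6 at 1.41 Å at the product end of the path and as C8-N6 at 1.69 Å at the transition state. The forecast of 1.92 Å for C8-N6 is 0.23 Å longer than the calculated value. The breaking bond, for its part, shows up as C8-N4 at 1.41 Å at the reactant end of the path and as C8-N4 at 1.78 Å at the transition state. The forecast of 1.96 Å for C8-N4 is 0.18 Å longer than the calculated value. C8-N6 at the transition state, 1.69 Å, is shorter than C8-N4, 1.78 Å.

Electron distribution and bonding come next, and charges are IAO charges and bond orders are Wiberg bond orders in the IAO basis, at B3LYP-D3(BJ)/def2-SVP. The migrating carbon has a charge of 0.43 e on C8 at the reactant end of the path and a charge of 0.45 e on C8 at the transition state. The calculation assigns a charge of -0.18 e on N4 at the reactant end of the path and a charge of -0.24 e on N4 at the transition state. The other nitrogen has a charge of -0.30 e on N6 at the reactant end of the path and a charge of -0.22 e on N6 at the transition state. The two bonds to the acetyl carbon appear as C8-N6 with a bond order of 0.61 and C8-N4 with a bond order of 0.52. Within the amidine core stand N4-C2 with a bond order of 1.49 and C2-N6 with a bond order of 1.33. C8-N6 has made 55% of its change in bond order, and C8-N4 has made 53% of its change in bond order. On average the two forming and breaking bonds stand at 54% of their change in bond order. The two bonds also give a synchronicity of 0.98 at the transition state. C8-N6 and C8-N4 are about equally far along at the transition state. The blind forecast that the transition state would be central holds: the transition state is central.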